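`CS/[CH:7]=[CH:4]/[CH:1]=[CH2:3].COC(=O)[CH:8]=[CH2:6]`

I start with the ring. Six atoms carry every change: C3, C1, C4, C7 from one molecule, C8 and C6 from the other. At the saddle point these reacting atoms form a ring of six, endo, with the four-carbon unit s-cis.

Now the molecules. The diene is `[CH2:3]=[CH:1]/[CH:4]=[CH:7]/SC`. Its methylthio group stands on C7, and C3 is the methylene end. The alkene is `[CH2:6]=[CH:8]C(=O)OC`. Its ester group stands on C8, and C6 is the methylene end.

Next, the bonds. C3-C6 forms. C7-C8 forms. That joins methylene end to methylene end, and the sulfur-bearing carbon to the ester-bearing carbon. C3-C1 drops to a single bond. C4-C7 drops to a single bond. C6-C8 drops to a single bond. C1-C4 rises to a double bond. I write the product: `COC(=O)[C@@H]1CCC=C[C@@H]1SC`, with the methylthio group and the ester group on neighbouring carbons.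

The step is clear. How high is its barrier? How does that number depend on the level named with it? I need a convention, and I fix it now: what follows is electronic energy at B3LYP-D3(BJ)/def2-SVP in the gas phase wherever nothing else is named, with each barrier counted from the separated molecules.

The saddle point and the minima on both sides were optimised at B3LYP-D3(BJ)/def2-SVP. Every other level is a single point on those structures. At the geometry's own level the calculation gives a 6.8 kcal/mol barrier in electronic energy above the separated molecules at B3LYP-D3(BJ)/def2-SVP in the gas phase. For the whole step I note a reaction energy in electronic energy between the separate, relaxed molecules of the two sides at B3LYP-D3(BJ)/def2-SVP in the gas phase that comes to -45.5 kcal/mol.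

What does the neighbouring level by name say? Here I find a 19.0 kcal/mol barrier in electronic energy above the separated molecules at B3LYP/def2-SVP//B3LYP-D3(BJ)/def2-SVP in the gas phase. As for the shift, going from B3LYP-D3(BJ)/def2-SVP to B3LYP/def2-SVP//B3LYP-D3(BJ)/def2-SVP, in electronic energy in the gas phase, raises the barrier, counted from the separated molecules, by 12.2 kcal/mol. Beside it stands a reaction energy in electronic energy between the separate, relaxed molecules of the two sides at B3LYP/def2-SVP//B3LYP-D3(BJ)/def2-SVP in the gas phase that comes to -33.9 kcal/mol.

One level is left, with another name and another basis set. What is the barrier there? The single points yield a 15.3 kcal/mol barrier in electronic energy above the separated molecules at ωB97X-D/def2-TZVP//B3LYP-D3(BJ)/def2-SVP in the gas phase. The step as a whole has a reaction energy in electronic energy between the separate, relaxed molecules of the two sides at ωB97X-D/def2-TZVP//B3LYP-D3(BJ)/def2-SVP in the gas phase that comes to -44.2 kcal/mol. Against the geometry's own level, going from B3LYP-D3(BJ)/def2-SVP to ωB97X-D/def2-TZVP//B3LYP-D3(BJ)/def2-SVP, in electronic energy in the gas phase, raises the barrier, counted from the separated molecules, by 8.5 kcal/mol.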